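The groups around the reacting atoms can be read straight off the drawing: `FC(F)(F)c1ccc([C:5](=[O:8])/[CH:7]=[C:3](/C(F)(F)F)[O:1][SiH3:4])cc1>>FC(F)(F)c1ccc(/[C:5]([O:8][SiH3:4])=[CH:7]/[C:3](C(F)(F)F)=[O:1])cc1`. On the left, C3 carries a trifluoromethyl group and O1, and O1 carries the silyl group Si4. C5 carries the aryl ring and the ketone oxygen O8. C7 sits between C3 and C5 and carries one hydrogen. The step drawn here, read from left to right, is a 1,5-shift of a silyl group between the two oxygens of a silyl enol ether of a 1,3-dicarbonyl compound. Going from left to right, O8-Si4 is the new bond and O1-Si4 is lost. In the drawing, C3-O1 rises to a double bond and C5-C7 rises to a double bond. O8-C5 drops to a single bond, and C7-C3 drops to a single bond.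

From the structures one would expect a cyclic transition state in which silicon would bridge O1 and O8 and be briefly five-coordinate. The forecaster reasoned that the shift should be easy because silicon would accept the extra coordination readily. The small silyl group should offer no hindrance. The forecaster expected a moderate barrier. The two ends of the chain would differ in their substituents. The forecaster argued that a trifluoromethyl group would sit less comfortably on a ketone carbon than on the oxygen-bearing enol carbon. The aryl ring should conjugate well with either a carbonyl or an enol double bond. One would therefore expect the product to lie somewhat uphill of the reactant.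

Barriers are counted from the reactant at its lowest located minimum; unless something else is named they are given in electronic energy, in the gas phase, at ωB97M-V/def2-TZVP//B3LYP-D3(BJ)/def2-SVP. For this shift the calculation gives a barrier of 7.0 kcal/mol in electronic energy above the reactant at its lowest located minimum at ωB97M-V/def2-TZVP//B3LYP-D3(BJ)/def2-SVP in the gas phase. The blind forecast of 19.0 kcal/mol for the barrier in electronic energy above the reactant at its lowest located minimum at ωB97M-V/def2-TZVP//B3LYP-D3(BJ)/def2-SVP in the gas phase was 12.0 kcal/mol too high.

The first correction brings a barrier of 6.8 kcal/mol in electronic energy with zero-point energy above the reactant at its lowest located minimum at ωB97M-V/def2-TZVP//B3LYP-D3(BJ)/def2-SVP in the gas phase. The next stop is a barrier of 6.3 kcal/mol in enthalpy above the reactant at its lowest located minimum at ωB97M-V/def2-TZVP//B3LYP-D3(BJ)/def2-SVP in the gas phase. Then comes a barrier of 7.8 kcal/mol in free energy (harmonic, 1 atm) above the reactant at its lowest located minimum at ωB97M-V/def2-TZVP//B3LYP-D3(BJ)/def2-SVP in the gas phase. Grimme's treatment of low modes gives each vibration an entropy between that of a harmonic oscillator and that of a free rotor, the softer the vibration the closer to the rotor, while zero-point energy and enthalpy stay harmonic. That treatment gives a barrier of 7.4 kcal/mol in free energy (low modes after Grimme, 1 atm) above the reactant at its lowest located minimum at ωB97M-V/def2-TZVP//B3LYP-D3(BJ)/def2-SVP in the gas phase. A change of standard state brings a barrier of 7.8 kcal/mol in free energy (harmonic, 1 M) above the reactant at its lowest located minimum at ωB97M-V/def2-TZVP//B3LYP-D3(BJ)/def2-SVP in the gas phase. The Grimme route then gives a barrier of 7.4 kcal/mol in free energy (low modes after Grimme, 1 M) above the reactant at its lowest located minimum at ωB97M-V/def2-TZVP//B3LYP-D3(BJ)/def2-SVP in the gas phase.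

Where does the count start? One molecule rearranges here, so no complex of two partners comes into it. The end of the path itself is a second zero, and the calculation has a barrier of 7.0 kcal/mol in electronic energy above the minimum at the reactant end of the path at ωB97M-V/def2-TZVP//B3LYP-D3(BJ)/def2-SVP in the gas phase.

Now to where the step leads. The step has a 1.0 kcal/mol reaction energy in electronic energy between the minima at the two ends of the path at ωB97M-V/def2-TZVP//B3LYP-D3(BJ)/def2-SVP in the gas phase. It also has a 1.0 kcal/mol reaction energy in electronic energy between the separate, relaxed molecules of the two sides at ωB97M-V/def2-TZVP//B3LYP-D3(BJ)/def2-SVP in the gas phase. The geometry method gives a 0.6 kcal/mol reaction energy in electronic energy between the minima at the two ends of the path at B3LYP-D3(BJ)/def2-SVP in the gas phase. The blind forecast of 3.0 kcal/mol for the reaction energy in electronic energy between the separate, relaxed molecules of the two sides at ωB97M-V/def2-TZVP//B3LYP-D3(BJ)/def2-SVP in the gas phase was 2.0 kcal/mol too high, which counts as a hit.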